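The bonds we have to make and break come straight off this drawing: `C[Si](C)(C)/[C:5](=[C:4](\C)[N-:7][N+:3]#[C:8]C)[CH3:10]>>C[Si](C)(C)[C:5](/[C:4](C)=[N:7]\[N:3]=[CH:8]\C)=[CH2:10]`. H10-C10 breaks and H10-C8 forms. As drawn, from left to right, this step is a [1,6] shift of hydrogen from a methyl group, cis to the dipole on the far carbon of the vinyl group, to the nitrile carbon of an N-vinyl nitrile imine, giving an azine. This shift is one of two rival steps of this nitrile imine, and this calculation does not show it to beat the other, ring closure to a 4H-pyrazole.

Let us look at what surrounds the reacting atoms. C10 is a methyl carbon on C5, and C5 also carries the trimethylsilyl group and is double-bonded to C4. C4 bears a methyl group of its own and N7. At the other end of the chain, C8 carries a methyl group and is drawn triple-bonded to N3. N7 has the formal negative charge and N3 the positive one, and both are neutral in the product. The drawing asks for more than the move of H10: C10-C5 rises to a double bond, C5-C4 drops to a single bond, and C4-N7 rises to a double bond, while N3-C8 goes from triple on the left to double on the right.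

So we have some open questions. How stretched are the two bonds to H10 at the transition state? We begin from an H10-C10 distance of 1.11 Å at the reactant end of the path, and the target is an H10-C8 distance of 1.10 Å at the product end of the path. The transition state, with a single imaginary frequency of 1184i cm-1, has H10-C8 at 1.40 Å and H10-C10 at 1.32 Å at the transition state.

How far has each bond come? The bond orders are of Wiberg's kind, in the IAO basis and the charges are IAO charges, at B3LYP-D3(BJ)/def2-SVP. For the two bonds to H10, the calculation has a bond order of 0.40 for H10-C8 at the transition state and a bond order of 0.52 for H10-C10. H10-C8 has covered 43% of the way to its product bond order, and H10-C10 has covered 45% of the way to its product bond order. At the transition state, H10-C10 and H10-C8 are about equally far along, with a synchronicity of 0.98 at the transition state.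

What about the chain between C5 and N7? There we find a bond order of 1.28 for C10-C5 at the transition state, a bond order of 1.45 for C5-C4 and a bond order of 1.32 for C4-N7. Toward the far end, the optimised structure has a bond order of 1.34 for N3-N7 and a bond order of 2.00 for N3-C8.

What charge does H10 carry as it crosses? The computed values are H10 with a charge of 0.12 e at the reactant end of the path and H10 with a charge of 0.11 e at the transition state.

Where between reactant and product does this point lie, and what shape does the path take? The transition state is central, and the path runs in one stage.

Now we can ask how high the climb is. Energies are given in electronic energy at ωB97M-V/def2-TZVP//B3LYP-D3(BJ)/def2-SVP in the gas phase and a barrier is counted from the minimum at the reactant end of the path, unless something else is named. For this shift we have a barrier that comes to 21.6 kcal/mol in electronic energy above the minimum at the reactant end of the path at ωB97M-V/def2-TZVP//B3LYP-D3(BJ)/def2-SVP in the gas phase.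

And where does the step end? The azine lies at a reaction energy that comes to -34.1 kcal/mol in electronic energy between the minima at the two ends of the path at ωB97M-V/def2-TZVP//B3LYP-D3(BJ)/def2-SVP in the gas phase.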